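The question: for `c1coc([CH2:7][OH:8])n1.CC(C)[CH:2]=[O:5]>>c1coc([CH:7]=[O:8])n1.CC(C)[CH2:2][OH:5]`, how high is the barrier, how long are the changing bonds at the transition state, and where on the path does that transition state stand?

The forecaster could see the structures, the bonds that change, the level, the medium and what was asked; it could see no number of the calculation. The step drawn here, read from left to right, is an uncatalysed transfer of two hydrogens from an alcohol to a carbonyl group. Partner A is `[OH:8][CH2:7]c1ncco1`, which bears H8, H7, C7 and O8, and partner B is `CC(C)[CH:2]=[O:5]`, which bears C2 and O5.

The structures can be read directly. In partner A, C7 bears O8 and H7, O8 bears H8, and C7 is attached to the oxazole ring at the carbon between the ring nitrogen and the ring oxygen. In partner B, C2 is a carbonyl carbon, double-bonded to O5, and it carries an isopropyl group. As drawn, H7 passes from C7 to C2 and H8 passes from O8 to O5. H7-C2 and H8-O5 form, H7-C7 and O8-H8 break, C7-O8 rises to a double bond, and C2-O5 drops to a single bond. C7 becomes the aldehyde carbon of `O=Cc1ncco1`, and C2 becomes the carbinol carbon of `CC(C)CO`.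

The forecaster reasoned that the barrier would suffer from the lack of a metal to polarise the carbonyl group and bind the alkoxide. It also reasoned that the hydride would have to travel between two distant carbons and that the carbonyl group would have to pyramidalise. The forecaster thought that the substituents would tune this barrier in two ways. The oxazole ring was thought to withdraw electrons through its nitrogen and oxygen and to make C7 a poorer hydride source. The forecaster judged that the isopropyl group on C2 would make the carbonyl carbon a slightly weaker hydride acceptor.

The forecaster expected the reaction to be close to thermoneutral and perhaps slightly favourable toward the conjugated aldehyde. The forecaster thought that the emerging aldehyde would gain conjugation with the ring. It reasoned from that driving force that the transition state should stand near the middle of the path. The forecaster expected the forming bond H8-O5 to be stretched and past the midpoint of its formation. It expected the breaking bond H7-C7 to be elongated as for a hydride midway between two carbons.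

Turning to the energies, the level is ωB97M-V/def2-TZVP//B3LYP-D3(BJ)/def2-SVP in the gas phase, the energies are given in electronic energy and a barrier is counted from the complex of the two partners, unless something else is named. The energy balance of the step is a reaction energy of 5.4 kcal/mol between the minima at the two ends of the path, in electronic energy at ωB97M-V/def2-TZVP//B3LYP-D3(BJ)/def2-SVP in the gas phase. At this level and between these minima, the step is more uphill than the nearly thermoneutral, perhaps slightly favourable reaction that the forecaster expected. For the climb itself the calculation gives a barrier that comes to 37.9 kcal/mol above the complex of the two partners, in electronic energy at ωB97M-V/def2-TZVP//B3LYP-D3(BJ)/def2-SVP in the gas phase. The blind forecast of 33.0 kcal/mol for the barrier in electronic energy above the complex of the two partners at ωB97M-V/def2-TZVP//B3LYP-D3(BJ)/def2-SVP in the gas phase proved 4.9 kcal/mol too low.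

The next matter is the geometry of the saddle point, which has a single imaginary frequency of 1501i cm-1. For the oxygen that takes up H8, the optimised structures have H8-O5 at 0.97 Å at the product end of the path and H8-O5 at 1.20 Å at the transition state. The forecast of 1.20 Å for H8-O5 proved exactly right, which counts as a hit. For the carbon that gives up H7, the optimised structures have H7-C7 at 1.11 Å at the reactant end of the path and H7-C7 at 1.36 Å at the transition state. The forecast of 1.35 Å for H7-C7 proved 0.01 Å too short, which counts as a hit. Completing the set of four, the saddle point has H7-C2 at 1.34 Å and O8-H8 at 1.19 Å.

The electrons come next. The orbitals of the separate partners give a first measure: the gap from the HOMO of partner B to the LUMO of partner A at B3LYP-D3(BJ)/def2-SVP, 6.6 eV, is larger than the gap from the HOMO of partner A to the LUMO of partner B at B3LYP-D3(BJ)/def2-SVP, 6.2 eV. For the charges, the charges are IAO charges and the bond orders are of Wiberg's kind, in the IAO basis, at B3LYP-D3(BJ)/def2-SVP. Between the partners, partner A has given up 0.18 e of charge at the transition state, and partner B has taken up 0.18 e of charge at the transition state. The carbon C7 carries -0.04 e on C7 at the reactant end of the path and then 0.11 e on C7 at the transition state. The carbon C2 carries 0.29 e on C2 at the reactant end of the path and then 0.14 e on C2 at the transition state.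

What remains is the position of the transition state on the path, and the bond orders speak to it. For the two hydrogens in transit, the bond order of H7-C2 at the transition state, 0.46, and that of H8-O5, 0.43, are about the same, and the bond order of H7-C7 at the transition state, 0.45, and that of O8-H8, 0.44, are about the same. The two carbon-oxygen bonds show C7-O8 with a bond order of 1.30 at the transition state and C2-O5 with a bond order of 1.31. On average the four forming and breaking bonds stand at 49% of their change in bond order, with a synchronicity of 0.99 at the transition state. At the transition state, H7-C2, H8-O5, H7-C7 and O8-H8 are about equally far along. The blind forecast that the transition state would be central holds: this is a central transition state.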